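On the left of `c1ccc(O[C@@H:3]2[N:9]=[CH:5][CH2:1]2)cc1>>c1ccc(O/[CH:3]=[N:9]/[CH:5]=[CH2:1])cc1`, C3 carries a phenoxy group through its oxygen and one hydrogen, and it is bonded to N9 and C1. C5 carries one hydrogen and is double-bonded to N9. C1 is a methylene group between C3 and C5. The left-hand structure is a four-membered ring with one nitrogen in it. On the right the ring is open, the phenoxy group is still on C3, and C1 is a methylene end.

Which bonds change? C1-C3 breaks. C1-C5 rises to a double bond. N9-C3 rises to a double bond. C5-N9 drops to a single bond. The step drawn here, read from left to right, is a four-electron ring opening of a 1-azetine.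

How high is the saddle point between the ring and the open chain? Energies are given in electronic energy at ωB97M-V/def2-TZVP//B3LYP-D3(BJ)/def2-SVP in the gas phase, unless something else is named, and a barrier is counted from the reactant at its lowest located minimum. The calculation gives a barrier of 27.7 kcal/mol in electronic energy above the reactant at its lowest located minimum at ωB97M-V/def2-TZVP//B3LYP-D3(BJ)/def2-SVP in the gas phase.

Is that the only number for this saddle point? Take the zero-point energy. With it, the step shows a barrier of 26.2 kcal/mol in electronic energy with zero-point energy above the reactant at its lowest located minimum at ωB97M-V/def2-TZVP//B3LYP-D3(BJ)/def2-SVP in the gas phase.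

What of the enthalpy? The enthalpy of activation is the enthalpy of the saddle point minus that of the reactant. Here the computed value is a barrier of 26.2 kcal/mol in enthalpy above the reactant at its lowest located minimum at ωB97M-V/def2-TZVP//B3LYP-D3(BJ)/def2-SVP in the gas phase.

And the free energy? Next comes a barrier of 26.1 kcal/mol in free energy (harmonic, 1 atm) above the reactant at its lowest located minimum at ωB97M-V/def2-TZVP//B3LYP-D3(BJ)/def2-SVP in the gas phase. The treatment of the low modes brings a barrier of 26.3 kcal/mol in free energy (low modes after Grimme, 1 atm) above the reactant at its lowest located minimum at ωB97M-V/def2-TZVP//B3LYP-D3(BJ)/def2-SVP in the gas phase.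

Does the standard state matter for this ring opening? The two remaining figures are a barrier of 26.1 kcal/mol in free energy (harmonic, 1 M) above the reactant at its lowest located minimum at ωB97M-V/def2-TZVP//B3LYP-D3(BJ)/def2-SVP in the gas phase and a barrier of 26.3 kcal/mol in free energy (low modes after Grimme, 1 M) above the reactant at its lowest located minimum at ωB97M-V/def2-TZVP//B3LYP-D3(BJ)/def2-SVP in the gas phase.

What happens when the geometries stay and the level of theory changes? With the saddle point and the minima on both sides kept as optimised at B3LYP-D3(BJ)/def2-SVP, the barrier in electronic energy above the reactant at its lowest located minimum in the gas phase comes to 24.1 kcal/mol at B3LYP-D3(BJ)/def2-SVP, 27.5 kcal/mol at M06-2X/6-311+G(d,p), 26.1 kcal/mol at PBE0-D3(BJ)/def2-TZVP, 28.2 kcal/mol at ωB97X-D/6-311+G(d,p) and 27.7 kcal/mol at ωB97M-V/def2-TZVP. Measured against the level of the geometries, going from B3LYP-D3(BJ)/def2-SVP to M06-2X/6-311+G(d,p)//B3LYP-D3(BJ)/def2-SVP, in electronic energy in the gas phase, raises the barrier, counted from the reactant at its lowest located minimum, by 3.4 kcal/mol. In the same comparison, going from B3LYP-D3(BJ)/def2-SVP to PBE0-D3(BJ)/def2-TZVP//B3LYP-D3(BJ)/def2-SVP, in electronic energy in the gas phase, raises the barrier, counted from the reactant at its lowest located minimum, by 2.0 kcal/mol. The last of these comparisons is this one: going from B3LYP-D3(BJ)/def2-SVP to ωB97X-D/6-311+G(d,p)//B3LYP-D3(BJ)/def2-SVP, in electronic energy in the gas phase, raises the barrier, counted from the reactant at its lowest located minimum, by 4.1 kcal/mol.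

What does a continuum around the molecule change? In the calculation, going from the gas phase to a conductor-like polarizable continuum model of acetonitrile at B3LYP-D3(BJ)/def2-SVP, in electronic energy, raises the barrier, counted from the reactant at its lowest located minimum, by 1.4 kcal/mol, and going from the gas phase to the SMD (solvation model based on density) continuum model of acetonitrile at B3LYP-D3(BJ)/def2-SVP, in electronic energy, raises the barrier, counted from the reactant at its lowest located minimum, by 2.3 kcal/mol. For the second solvent on hand, going from the gas phase to a conductor-like polarizable continuum model of toluene at B3LYP-D3(BJ)/def2-SVP, in electronic energy, moves the barrier, counted from the reactant at its lowest located minimum, by 0.8 kcal/mol, which counts as about the same, and going from the gas phase to the SMD (solvation model based on density) continuum model of toluene at B3LYP-D3(BJ)/def2-SVP, in electronic energy, raises the barrier, counted from the reactant at its lowest located minimum, by 1.3 kcal/mol.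

Where does the step lead, once the ring has opened? The path ends with a reaction energy of -9.7 kcal/mol in electronic energy between the minima at the two ends of the path at ωB97M-V/def2-TZVP//B3LYP-D3(BJ)/def2-SVP in the gas phase. The geometry's own level has a reaction energy of -15.6 kcal/mol in electronic energy between the minima at the two ends of the path at B3LYP-D3(BJ)/def2-SVP in the gas phase.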